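The reaction as drawn is `CN(CC[C@@H](NC(=O)OC(C)(C)C)[CH:10]=[O:5])C(=O)C(F)(F)F.C/[CH:7]=[CH:6]\[N:8]1CCC[C@H]1[C:3](=O)[OH:4]>>CN(CC[C@@H](NC(=O)OC(C)(C)C)[C@@H:10]([OH:5])[C@H:7](C)/[CH:6]=[N+:8]1/CCC[C@H]1[C:3](=O)[O-:4])C(=O)C(F)(F)F`. In the substrate, C10 is an aldehyde carbon, doubly bonded to O5 and carrying one hydrogen, and its carbon neighbour is a stereocentre bearing a carbamate nitrogen. In the propanal proline enamine, C7 bears a methyl group and is doubly bonded to C6, and C6 is bonded to N8, the ring nitrogen of the proline unit. The ring carbon next to N8 carries the carboxylic acid group, in which C3 is bonded to O4 and O4 is bonded to H4. In the product, N8 carries a positive formal charge and O4 a negative one.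

What happens here is an addition of a proline enamine to an aldehyde.

Two bonds form, C10-C7 and O5-H4, and one breaks, H4-O4. Alongside them, C6-C7 becomes a single bond, N8-C6 turns into a double bond, and C10-O5 drops to a single bond. The open questions concern the saddle point. How close are C10 and C7 there? Where does H4 stand between O4 and O5? How far has each bond changed? What is the barrier?

The saddle point has C10-C7 of length 2.00 Å in the transition state, against a C10-C7 distance of 1.57 Å at the end of the path. For H4, the reactant side has an H4-O4 length of 0.98 Å at the path's reactant end and the product side an O5-H4 distance of 0.99 Å in the path's last minimum. At the transition state, H4-O4 in the transition structure, 1.02 Å, is shorter than O5-H4, 1.50 Å.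

Bond orders give a second view of the same structure. Here, Wiberg bond orders were computed with GFN2-xTB. The two joining carbon atoms show a C10-C7 bond order of 0.41 in the transition state, and the migrating hydrogen shows an O5-H4 bond order of 0.15 beside an H4-O4 bond order of 0.69. The enamine unit has a C6-C7 bond order of 1.37 and an N8-C6 bond order of 1.39. The aldehyde group shows a C10-O5 bond order of 1.47, and the acid group an O4-C3 bond order of 1.24.

Now the energies. The origin of both energies and geometries is a neural network potential named OrbMol v2. For this discussion, values are gas-phase electronic energy, measured from the complex of the two partners, unless noted. The step has a barrier that comes to 14.9 kcal/mol. What separates its two sides? The step closes with a -2.8 kcal/mol reaction energy from start to end of the path. The path started from one initial conformer. The potential approximates ωB97M-V in def2-TZVPD. To agree with DFT on steps of this kind, the energy of the saddle point was lowered by three tenths of a kcal/mol.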